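When `C=CC(=C)F` meets `O=C/C=C/C(F)(F)F`, which of the four paths open to them has the lowest barrier?

Let's begin with what all four share, and draw the structures before any number. In the diene `F[C:3]([CH:1]=[CH2:2])=[CH2:4]` the fluorine sits on C3, C3 is bonded to C1 and C4, and C2 stands at the far end beyond C1. C2 and C4 are the two methylene ends. In the partner `O=C/[CH:5]=[CH:6]/C(F)(F)F`, C5 carries the aldehyde group and C6 carries the trifluoromethyl group. Two new carbon-carbon bonds form in the same step on every path. C1-C3 rises to a double bond, and C2-C1, C3-C4 and C5-C6 each drop to a single bond. The reacting atoms form a ring of six atoms at each transition state, and the aldehyde's carbonyl group is s-cis to the C5-C6 double bond in all four.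

The fork lies in which end meets which. On the para paths C2-C5 and C4-C6 form, as in `F[C:3]([CH:1]=[CH2:2])=[CH2:4].O=C/[CH:5]=[CH:6]/C(F)(F)F>>O=C[C@H:5]1[CH2:2][CH:1]=[C:3](F)[CH2:4][C@@H:6]1C(F)(F)F`, and both para paths end in `O=C[C@H:5]1[CH2:2][CH:1]=[C:3](F)[CH2:4][C@@H:6]1C(F)(F)F`. The new ring there runs C5, C2, C1, C3, C4, C6. On the meta paths C2-C6 and C4-C5 form, as in `F[C:3]([CH:1]=[CH2:2])=[CH2:4].O=C/[CH:5]=[CH:6]/C(F)(F)F>>O=C[C@H:5]1[CH2:4][C:3](F)=[CH:1][CH2:2][C@@H:6]1C(F)(F)F`, and the ring runs C5, C4, C3, C1, C2, C6. The exo meta path ends in `O=C[C@@H]1CC(F)=CC[C@H]1C(F)(F)F`, the endo meta path in `O=C[C@H]1CC(F)=CC[C@@H]1C(F)(F)F`. These are mirror images, and each meta path gives both. Within each pairing the same bonds form, and the two paths go by the names endo and exo.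

That leaves some open questions. How far has each new bond come at each transition state? How high is the barrier on each path? And which of the two new bonds has come further within one path?

Bond orders are Wiberg bond orders in the IAO basis, at B3LYP-D3(BJ)/def2-SVP. Start with the endo para path, where the calculation has 2.53 Å for C2-C5 and 2.12 Å for C4-C6 at the transition state of the endo para path. In bond order, C2-C5 has covered 21% of the way to its product bond order, and C4-C6 has covered 42% of the way to its product bond order. The exo para saddle point shows 2.58 Å for C2-C5 and 2.07 Å for C4-C6 at the transition state of the exo para path. There, C2-C5 has covered 22% of the way to its product bond order, and C4-C6 has covered 44% of the way to its product bond order. Turning to the meta pairing, the exo path comes to 2.10 Å for C2-C6 and 2.49 Å for C4-C5 at the transition state of the exo meta path. At that point, C2-C6 has covered 43% of the way to its product bond order, and C4-C5 has covered 27% of the way to its product bond order. The optimised endo meta structure has 2.13 Å for C2-C6 and 2.45 Å for C4-C5 at the transition state of the endo meta path. In bond order, C2-C6 has covered 41% of the way to its product bond order, and C4-C5 has covered 25% of the way to its product bond order.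

Now the barriers. What follows is electronic energy at ωB97M-V/def2-TZVP on geometries from B3LYP-D3(BJ)/def2-SVP in the gas phase wherever nothing else is named, with each barrier counted from the separated molecules. The calculation gives the four barriers, in rising order of the barrier in electronic energy above the separated molecules at ωB97M-V/def2-TZVP//B3LYP-D3(BJ)/def2-SVP in the gas phase: the endo meta path, 14.9 kcal/mol, and the endo para path, 15.1 kcal/mol, and the exo para path, 15.1 kcal/mol, and the exo meta path, 15.7 kcal/mol, about the same. Across the series it finds a range of 0.8 kcal/mol between the lowest and the highest value of the barrier in electronic energy above the separated molecules at ωB97M-V/def2-TZVP//B3LYP-D3(BJ)/def2-SVP in the gas phase in the series. Taking the endo meta and exo para paths as a pair, the barrier in electronic energy above the separated molecules at ωB97M-V/def2-TZVP//B3LYP-D3(BJ)/def2-SVP in the gas phase of the endo meta path and that of the exo para path lie 0.2 kcal/mol apart, which counts as about the same. The endo meta path and the exo para path lie too close to name a winner.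

And the reaction energies of the four paths? Here the computed values come in rising order of the reaction energy in electronic energy between the separate, relaxed molecules of the two sides at ωB97M-V/def2-TZVP//B3LYP-D3(BJ)/def2-SVP in the gas phase: the endo para path, -49.8 kcal/mol, and the exo para path, -49.8 kcal/mol, and the endo meta path, -49.4 kcal/mol, and the exo meta path, -49.4 kcal/mol, about the same.

That brings us back to the transition states, one path at a time. Which new bond has come further? At the transition state of the endo para path, C2-C5 is less advanced than C4-C6. Likewise, C4-C6 is further along than C2-C5 at the transition state of the exo para path, and at the transition state of the exo meta path, C2-C6 is further along than C4-C5. For the endo meta path we set the two lengths side by side: C4-C5 at the transition state of the endo meta path, 2.45 Å, is longer than C2-C6, 2.13 Å. And where do the transition states stand along the way from the two molecules to the ring? The transition state is early in all four paths.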